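The reactant `N#CCCC=O` is a chain of three carbon atoms that carries an aldehyde group at one end and a cyano group at the other. With labels it reads `O=CC[CH2:5][C:8]#[N:7]`. The methylene carbon C5 is bonded to the cyano carbon C8, and C8 holds the triple bond to the nitrogen N7. The aldehyde carbon is separated from C5 by one further methylene group. In the product `O=CC[CH2:5][N+:7]#[C-:8]` the same methylene carbon is bonded to N7, which now bears a formal positive charge, while the terminal C8 bears a formal negative charge. Two bonds must change. C5-N7 forms. C5-C8 breaks. The three reacting atoms C5, C8 and N7 make up a ring of three atoms at the transition state.

From the structures one would expect C5 to slide across the triple bond through a bridged arrangement with partial bonds to both C8 and N7. The forecaster reasoned that one sliding motion couples the two bond changes, so that neither bond should run ahead of the other. It reasoned further that no intermediate should appear and that the path should be a single smooth stage. The forecaster judged the aldehyde to be a spectator, so the barrier was expected to be that of a plain alkyl cyanide. The forecaster thought that the chain might support the bridged structure somewhat better than a methyl group would, and it guessed a barrier a little under the usual range on that ground. The forecaster reasoned that the product should lie above the reactant, so the transition state should stand on the product side and be late.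

A convention is needed for the walk along the path: unless something else is named, an energy here is an electronic energy at B3LYP-D3(BJ)/def2-SVP in the gas phase, and a barrier is counted from the minimum at the reactant end of the path. For the bonds, the bond orders are of Wiberg's kind, in the IAO basis. The place to look at the start is the distance from C5 to each end of the cyano group: 2% into the stretch of the path in which the bonds change, the electronic energy at B3LYP-D3(BJ)/def2-SVP in the gas phase stands at 39.3 kcal/mol above the minimum at the reactant end of the path; C5-N7 is 2.24 Å long (bond order 0.06), C5-C8 is 1.54 Å long (0.97). Next to find is the top of the profile, and the transition state comes at 43% of the stretch of the path in which the bonds change. On the position of that saddle point, the blind forecast that the transition state would be late does not hold: judged by how far the bond changes have come, the transition state is central. Its height comes out in the calculation as a barrier of 64.3 kcal/mol in electronic energy above the minimum at the reactant end of the path at B3LYP-D3(BJ)/def2-SVP in the gas phase. A single-point energy on the same geometry gives a barrier of 58.9 kcal/mol in electronic energy above the minimum at the reactant end of the path at ωB97M-V/def2-TZVP//B3LYP-D3(BJ)/def2-SVP in the gas phase. On the height, the blind forecast of 38.0 kcal/mol for the barrier in electronic energy above the minimum at the reactant end of the path at B3LYP-D3(BJ)/def2-SVP in the gas phase came out 26.3 kcal/mol too low.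

Beyond the top the same two distances from C5 are the thing to watch, now on the product side: 74% into the stretch of the path in which the bonds change, the electronic energy at B3LYP-D3(BJ)/def2-SVP in the gas phase stands at 53.7 kcal/mol above the minimum at the reactant end of the path; C5-N7 is 1.59 Å long (bond order 0.79), C5-C8 is 2.05 Å long (0.20). How do the two bond changes stand to one another along this stretch? The calculation shows that C5-C8 reaches half of its change at 43% of the stretch of the path in which the bonds change, and that C5-N7 reaches half of its change at 48% of that stretch. On the sequence, the blind forecast that the two bonds would change together along the path is left without a verdict here. On the course of the path as a whole, the forecast that the path would run in one stage holds: along the path the bonds change in one stage.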